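`COC(=O)c1cc[c:4]([O:7][C:1](C)=[S:5])cc1`

What does it cost to carry ring carbon C4 from O7 over to S5?

The step as drawn: `COC(=O)c1cc[c:4]([O:7][C:1](C)=[S:5])cc1>>COC(=O)c1cc[c:4]([S:5][C:1](C)=[O:7])cc1`.

As drawn, from left to right, this step is a 1,3 shift of an aryl group from oxygen to sulfur in O-aryl thiono compounds.

Reading the drawing: C4 is a ring carbon of the benzene ring, para to the carbon that bears the methyl ester group. C1 carries a methyl group and has O7 and S5 as its other two neighbours. On the left O7 is singly bonded to C1 and S5 doubly bonded; on the right the two have traded. C4-S5 forms and C4-O7 breaks. C1-S5 drops to a single bond and O7-C1 rises to a double bond.

Open points for me: how long are the two bonds at C4 at the saddle point, how far has each come, and where does the saddle point lie between the two ends? Then, how high is it, and where does the step end?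

The two ends of the path give the reference lengths: C4-O7 measuring 1.39 Å at the reactant end of the path, and C4-S5 measuring 1.78 Å at the product end of the path. The optimised saddle point has a single imaginary frequency of 573i cm-1 and 2.26 Å for C4-S5 and 1.85 Å for C4-O7 at the transition state.

How far has each bond come? Note for later: the bond orders are of Wiberg's kind, in the IAO basis and the charges are IAO charges, at B3LYP-D3(BJ)/def2-SVP. C4-S5 has made 54% of its change in bond order at the transition state, and C4-O7 has made 53% of its change in bond order. Around C1, the saddle point carries an O7-C1 bond order of 1.48 and a C1-S5 bond order of 1.38.

Where does the charge go on the two atoms trading places? Sulfur carries a charge of -0.13 e on S5 at the reactant end of the path and a charge of -0.02 e on S5 at the transition state. Oxygen carries a charge of -0.28 e on O7 at the reactant end of the path and a charge of -0.34 e on O7 at the transition state.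

Position on the path: the saddle point is central, and along the path the bonds change in one stage.

Now the cost. For the energies: here the level is ωB97M-V/def2-TZVP//B3LYP-D3(BJ)/def2-SVP in the gas phase, energies are told in electronic energy and a barrier is measured from the reactant at its lowest located minimum, save where something else is named. The calculation puts the climb at a barrier of 41.9 kcal/mol at ωB97M-V/def2-TZVP//B3LYP-D3(BJ)/def2-SVP in the gas phase, in electronic energy, above the reactant at its lowest located minimum.

And the end of the step? In the calculation it closes with a -11.6 kcal/mol reaction energy at ωB97M-V/def2-TZVP//B3LYP-D3(BJ)/def2-SVP in the gas phase, in electronic energy, between the reactant and the product, each at its lowest located minimum.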